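`C[C@@:9]1(c2ccc([N+](=O)[O-])cc2)[CH:7]=[CH:1][O:4]1>>C/[C:9](c1ccc([N+](=O)[O-])cc1)=[CH:7]/[CH:1]=[O:4]`

`C[C@@:9]1(C(F)F)[CH:7]=[CH:1][O:4]1>>C/[C:9](C(F)F)=[CH:7]/[CH:1]=[O:4]`

The pair shown is made of two reactions of a single class: from left to right as drawn, a four-electron ring opening of a 2H-oxete each time.

Same in both reactions: the left-hand side is a four-membered ring of one oxygen and three carbons, and the right-hand side is an open-chain aldehyde with a carbon-carbon double bond in its chain. Reading the ring by labels: O4 is joined to C1 and C9, C1 is double-bonded to C7, and C7 is joined to C9, which also carries a methyl group. O4-C9 breaks, and the ring is open. Nothing new gets connected: every atom pair bonded on the right is already bonded on the left. O4-C1 rises to a double bond, which is the aldehyde carbonyl. C7-C9 rises to a double bond. C1-C7 drops to a single bond.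

The one changed group is the other substituent on C9. In the 4-nitrophenyl member it is a benzene ring bonded to C9 through one ring carbon, with the nitro group para to that carbon. In the difluoromethyl member it is a carbon bearing two fluorines and one hydrogen, bonded straight to C9. On the left-hand side that group sits on C9, the ring carbon holding the breaking bond to O4; on the right-hand side it sits on C9 again, at one end of the new double bond to C7.

A difference of 1.0 kcal/mol or less is too close to call; above that, the lower reaction energy is the more negative or less positive one; the reaction energies compared come from the single level B3LYP-D3(BJ)/def2-SVP, for the gas phase; structures are not part of the comparison: reactants and products are those of B3LYP-D3(BJ)/def2-SVP, and so are the harmonic frequencies; one definition serves both members: right-hand side less left-hand side, taken between the reactant and the product, each at its lowest located minimum; the conditions behind a free energy are an ideal gas at 1 atm for each molecule, and 298.15 K.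

In electronic energy the 4-nitrophenyl member shows a reaction energy of -27.2 kcal/mol, the difluoromethyl member one of -24.9 kcal/mol; the difference comes to 2.3 kcal/mol, and the lower value belongs to the 4-nitrophenyl member.

The 4-nitrophenyl member has a reaction energy of -28.6 kcal/mol in free energy, the difluoromethyl member one of -26.5 kcal/mol; the 4-nitrophenyl member's reaction energy is the lower of the two, by 2.1 kcal/mol.

Run the difluoromethyl member's reaction forwards and the 4-nitrophenyl member's backwards, on paper: the energy of that exchange is the difluoromethyl member's reaction energy less the 4-nitrophenyl member's.

On going from electronic energy to free energy the reaction energy of the 4-nitrophenyl member shifts by -1.4 kcal/mol, the one of the difluoromethyl member by -1.6 kcal/mol; with its sign, the difference is +2.3 kcal/mol before and +2.1 kcal/mol after the change, 0.2 kcal/mol apart.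

From 264 reactions of this class 368 pairs were formed and counted: 0.4 kcal/mol is the median size of a difference's change, 1.4 kcal/mol that of a reaction energy's shift; in eight pairs out of ten the change is 0.7 kcal/mol or less; 303 pairs can be ranked in electronic energy, and in free energy the ranking is unchanged in 290, reversed in none and lost, as too close, in 13; this pair is part of that count.

Looking ahead to the next pair of this class, the difference in electronic energy serves as the estimate in free energy, to within 0.7 kcal/mol eight times out of ten; the lower member stays the lower in 290 of 303 pairs that can be ranked; single reaction energies are shifted at least twice as much, 1.4 kcal/mol against 0.4 kcal/mol in the median; whether the harmonic treatment is right in itself, these counts do not say.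

This pair's own difference changes by 0.2 kcal/mol between the two settings, within the rule's 0.7 kcal/mol; in electronic energy as in free energy, the lower reaction energy belongs to the 4-nitrophenyl member.

How often such an estimate holds was counted on some computed cases of the class; for further cases it may hold less often.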